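Which bonds have to be made and broken in `C[C:5]1=[C:1](O)[NH:2][CH2:8][CH2:9]O1>>C[C@:5]1(/[C:1](O)=[NH+:2]\[CH2-:8])O[CH2:9]1`? The steps classed with this one are steps that start from one molecule, taken from a public data set and computed anew; they share one pattern of bonds with it: a carbon-carbon bond forms, a carbon-carbon bond breaks, a carbon-nitrogen single bond becomes a double bond and a carbon-carbon double bond becomes a single bond. In the steps of one class the same bonds change and the same ones share an atom; the members have at most 9 non-hydrogen atoms.

What is the molecule at the start? It is one ring of six atoms: C5, C1, N2, C8, C9 and an oxygen. C5 and C1 share the ring's double bond. C5 bears a methyl group and the ring oxygen, and C1 bears a hydroxyl group and N2. N2 carries one hydrogen and is bound to C8. C8 and C9 are two adjacent methylene groups, and C9 closes the ring through the oxygen.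

Between which atoms does the change run? C9-C8 breaks and C9-C5 forms. C1-C5 drops to a single bond.

What is new in the product? A ring of three atoms, made up of C5, C9 and the oxygen, stands where the ring of six stood. C5 is a stereocentre with four single bonds, to the methyl group, the oxygen, C9 and C1. C1 lies outside the new ring and bears a double bond to N2 beside its hydroxyl group. N2 bears the positive charge, and C8 is a methylene end with the negative charge.

Both barriers count from the minimum at the reactant end of the path, at B3LYP-D3(BJ)/def2-SVP in the gas phase, with geometries and harmonic frequencies of that level; in this class one molecule passes through the saddle point. The zero-point energy is the vibrational energy left at absolute zero; the saddle point's share less the starting point's is added to the electronic barrier. A correction of -3.5 kcal/mol leads from this step's barrier of 86.0 kcal/mol in electronic energy to 82.5 kcal/mol with zero-point energy. -2.8 kcal/mol is the median correction over 36 of the class's steps, and -3.6 kcal/mol to -1.4 kcal/mol holds four in five of them; the step told here lies inside that range. To estimate a further step of this class, take 2.8 kcal/mol off its electronic barrier and expect to be within 1.4 kcal/mol, as for at least four in five counted steps. Here: 83.2 kcal/mol with the median correction, 82.5 kcal/mol by the calculation: 0.7 kcal/mol apart, inside the margin.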